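`C[Si](C)(C)O[C:3]1=[C:9](Cl)[CH2:2][O:7][C:5](=O)[CH2:8]1>>C[Si](C)(C)O[C:3]([C:9](Cl)=[CH2:2])=[CH2:8].O=[C:5]=[O:7]`

`O=[C:5]1[CH2:8][C:3](c2cccc(Cl)c2)=[C:9](Cl)[CH2:2][O:7]1>>O=[C:5]=[O:7].Clc1cccc([C:3](=[CH2:8])[C:9](Cl)=[CH2:2])c1`

Read from left to right, both reactions drawn here are of one class: each is a retro-hetero-Diels-Alder loss of carbon dioxide from a 3,6-dihydro-2-pyranone to a diene.

Same in both: the reactant is a cyclic ester, and its six-membered ring holds five carbons and one oxygen. Going round the ring: the ring oxygen O7 is bonded to the carbonyl carbon C5, C5 to the methylene carbon C8, and C8 to C3. C3 is double-bonded to C9, C9 carries a chlorine and is bonded to the methylene carbon C2, and C2 closes the ring at O7.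

Two bonds break: C8-C5 and C2-O7. No pair of atoms that was apart gets joined. Along the way, C8-C3 rises to a double bond, C9-C2 rises to a double bond, O7-C5 rises to a double bond, and C3-C9 drops to a single bond.

The one group that changes sits on C3. In the trimethylsiloxy member, C3 carries an oxygen, and that oxygen carries a silicon with three methyl groups. In the 3-chlorophenyl member, C3 is bonded directly to a benzene ring that has a chlorine at its meta position. C3 keeps all three of its neighbours, its two ring bonds change order, and it stands next to C8, an end of the breaking C8-C5.

The products are carbon dioxide, built from C5, O7 and the carbonyl oxygen, and a diene with the carbon chain C8, C3, C9, C2, still carrying the chlorine on C9 and the group on C3.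

The kind of energy and the medium stay the same throughout: electronic energy, in the gas phase; the zero of both barriers is the reactant at its lowest located minimum; each structure is the one optimised at B3LYP-D3(BJ)/def2-SVP, whatever the level of its energy; a gap is called only where it is larger than 1.0 kcal/mol.

The trimethylsiloxy member comes to a barrier of 39.9 kcal/mol at M06-2X/def2-TZVP, the 3-chlorophenyl member to one of 47.4 kcal/mol: the trimethylsiloxy member has the lower barrier, by 7.5 kcal/mol.

The barriers at ωB97M-V/def2-TZVP are 37.1 kcal/mol for the trimethylsiloxy member and 45.5 kcal/mol for the 3-chlorophenyl member: the trimethylsiloxy member has the lower barrier, by 8.4 kcal/mol.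

The change from M06-2X/def2-TZVP to ωB97M-V/def2-TZVP moves the trimethylsiloxy member's barrier by -2.8 kcal/mol and the 3-chlorophenyl member's by -1.9 kcal/mol; with its sign, as the 3-chlorophenyl member's barrier less the trimethylsiloxy member's, the gap reads +7.5 kcal/mol and then +8.4 kcal/mol: a move of 0.9 kcal/mol.

Across 387 counted pairs of 306 reactions in this class, by size, the median move is 1.5 kcal/mol for a barrier and 0.2 kcal/mol for a gap, and eight gaps of ten move by 0.4 kcal/mol or less; among the 255 pairs with a called gap at M06-2X/def2-TZVP the order is the same at ωB97M-V/def2-TZVP for 243, the other way round for none and too close to call for 12; this pair is among those counted.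

Where a further pair of the class comes in, carry the gap over from M06-2X/def2-TZVP to ωB97M-V/def2-TZVP unchanged and allow 0.4 kcal/mol, which covers eight cases of ten; a barrier by itself moves by 1.5 kcal/mol in the median, at least twice as far as a gap (0.2 kcal/mol); what is counted is what the change of level does to a pair's gap, not the error of either level.

This pair's gap moves by 0.9 kcal/mol, beyond the allowance of 0.4 kcal/mol; the order of the two holds, with the trimethylsiloxy member the lower at M06-2X/def2-TZVP as at ωB97M-V/def2-TZVP.

How often such an estimate holds was counted on some computed cases of the class; for further cases it may hold less often.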